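`CC(C)/[CH:2]=[S+:8]/[O-:5].C[C:9](C)=[CH:1]C=O`

Start with what the drawings show. Both reactions use `CC(C)/[CH:2]=[S+:8]/[O-:5]`, in which C2 bears an isopropyl group and is double-bonded to S8, and S8 carries the terminal oxygen O5. The other partner is an alkene with two methyl groups on C9 and, on C1, a hydrogen and the group that varies: formyl in `C[C:9](C)=[CH:1]C=O`, difluoromethyl in `C[C:9](C)=[CH:1]C(F)F`. C2-C9 forms and O5-C1 forms, and the product is a ring of five atoms holding sulfur and oxygen next to each other. The varied group stands directly on C1, an atom that receives a new bond, and next to C9, the other alkene carbon. Nothing else differs between the two reactions.

What should such a swap do? The forecaster reasoned that the formyl group would conjugate with the alkene and pull electron density out of C9. It reasoned that the difluoromethyl group would withdraw only inductively through its saturated carbon and activate the alkene far less. The forecaster expected the formyl member to have the lower barrier, by a margin typical for replacing an inductive acceptor with a conjugating one.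

The level is ωB97M-V/def2-TZVP//B3LYP-D3(BJ)/def2-SVP in the gas phase and the energies are given in electronic energy, unless something else is named; a barrier is counted from the separated molecules. On the ranking of the two members, the blind forecast that the formyl member would have the lower barrier does not hold: the barrier in electronic energy above the separated molecules at ωB97M-V/def2-TZVP//B3LYP-D3(BJ)/def2-SVP in the gas phase for the difluoromethyl member, 21.7 kcal/mol, is lower than that for the formyl member, 23.0 kcal/mol. The blind forecast of 3.0 kcal/mol for the gap by which the formyl member would lie below the other, both barriers taken in electronic energy above the separated molecules at ωB97M-V/def2-TZVP//B3LYP-D3(BJ)/def2-SVP in the gas phase, came out 4.3 kcal/mol too large.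

Counted from the formyl member to the difluoromethyl member, what does the swap do to the barrier? The barrier in electronic energy above the separated molecules at ωB97M-V/def2-TZVP//B3LYP-D3(BJ)/def2-SVP in the gas phase of the difluoromethyl member lies 1.3 kcal/mol below that of the formyl member.

A barrier is one number, and the bonds are still to be examined. What has to be looked at next is each member's transition state, bond by bond. By bond order is meant the Wiberg bond order in the IAO basis, at B3LYP-D3(BJ)/def2-SVP. The varied group stands on C1. The bond to ask about is O5-C1, then C2-C9 at the neighbouring carbon. How far has each of the two come in the formyl member, and how far in the difluoromethyl member? The two members are about the same in the mean share of their change in bond order that the two forming bonds have made, the share of its change in bond order that C2-C9 has made and the share of its change in bond order that O5-C1 has made, all at the transition state.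

That leaves the position of each saddle point along the path: does it stand near the reactants or near the product? The transition state is early in both members.

A share for each bond still leaves open how evenly the two bonds change. The measure for that is the synchronicity. The synchronicity at the transition state of the difluoromethyl member, 0.94, is larger than that at the transition state of the formyl member, 0.84.

The saddle point is one end of the question, and the other is where the step ends. Each member closes to its own ring, `CC(C)[C@@H]1SO[C@H](C=O)C1(C)C` and `CC(C)[C@@H]1SO[C@H](C(F)F)C1(C)C`. What is the energy of that closure, counted between the two sides? The reaction energy in electronic energy between the separate, relaxed molecules of the two sides at ωB97M-V/def2-TZVP//B3LYP-D3(BJ)/def2-SVP in the gas phase for the difluoromethyl member, -33.1 kcal/mol, is lower than that for the formyl member, -29.8 kcal/mol.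

One check is left: what do the same two barriers look like with the method that supplied the geometries? The barrier in electronic energy above the separated molecules at B3LYP-D3(BJ)/def2-SVP in the gas phase for the difluoromethyl member, 8.9 kcal/mol, is lower than that for the formyl member, 12.5 kcal/mol.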